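`CS/[C:5](=[CH:2]/C)[O:1][B:9](C)C.[CH2:4]=[O:7]`

Start with the bonds that have to be made and broken, C2-C4, B9-O7 and O1-B9, and find them in the step as drawn: `CS/[C:5](=[CH:2]/C)[O:1][B:9](C)C.[CH2:4]=[O:7]>>CS[C:5]([C@H:2](C)[CH2:4][O:7][B:9](C)C)=[O:1]`. The step drawn here, read from left to right, is an aldol addition of a boron enolate to an aldehyde over a ring of six in which boron passes from the enolate's oxygen to the aldehyde's. What stands on the left? You have two molecules. The enolate `C/[CH:2]=[C:5](\[O:1][B:9](C)C)SC` has a carbon-carbon double bond between C2 and C5. C2 carries a methyl group and a hydrogen. C5 carries a methylthio group and O1, and O1 is bonded to B9, a boron with two methyl groups. The aldehyde `[CH2:4]=[O:7]` is formaldehyde, whose methylene end C4 is double-bonded to O7. And on the right? You have one molecule, `CS[C:5](=[O:1])[C@H:2](C)[CH2:4][O:7][B:9](C)C`, a thioester with its carbonyl at C5. Which bonds are new? C2-C4 forms between the two carbons, and B9-O7 forms at the former aldehyde oxygen. Which bond is gone? O1-B9 breaks. Now look at the bonds that remain: C5-O1 rises to a double bond, C2-C5 drops to a single bond, and O7-C4 drops to a single bond. In the product, C2 is a stereocentre, drawn with a defined configuration, and it bears the methyl group, a hydrogen, C5 and C4. The geometries come from B3LYP-D3(BJ)/def2-SVP and stay the same at both levels; all energies are electronic energies in the gas phase; each reaction energy is taken between the separate, relaxed molecules of the two sides. The reaction energy of this step is -45.6 kcal/mol at B3LYP-D3(BJ)/def2-SVP, -40.1 kcal/mol at B3LYP-D3(BJ)/def2-TZVP; the shift is +5.5 kcal/mol. In this class, with 54 steps counted, the shift has its median at +4.9 kcal/mol; +3.9 kcal/mol to +5.6 kcal/mol holds eight of ten; this step, one of those counted, lies inside that span. As to a further step of the class, the estimate of the reaction energy at B3LYP-D3(BJ)/def2-TZVP is the value at B3LYP-D3(BJ)/def2-SVP plus 4.9 kcal/mol, allowing 1.0 kcal/mol, as far as that span reaches from the median; the margin is on the shift between the two levels alone, not on how accurate either level is. For this step the rule yields -45.6 kcal/mol plus 4.9 kcal/mol, that is -40.7 kcal/mol, where B3LYP-D3(BJ)/def2-TZVP gives -40.1 kcal/mol, a gap of 0.6 kcal/mol, inside the margin.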